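The reaction `CC(=O)/[CH:8]=[N+:5](\C)[CH2-:9].NC(=O)[CH:4]=[CH2:3]>>CC(=O)[C@H:8]1[N:5](C)[CH2:9][C@H:4](C(N)=O)[CH2:3]1` requires two bonds to be made, C8-C3 and C9-C4, and no bond breaks. C3-C4 and C8-N5 drop to single bonds, and C9-N5 is drawn single on both sides of the arrow. The left-hand partner is an azomethine ylide. C8 is joined to N5 by a double bond as drawn, N5 carries a methyl group and a formal positive charge, and C9 is a methylene end with a formal negative charge. C8 also bears an acetyl group and one hydrogen. The molecule is neutral overall, and its reacting unit is the chain of three atoms C8, N5 and C9, whose two ends are carbons. The second partner is acrylamide: C4 bears the carboxamide group and one hydrogen, and C3 is the terminal methylene of the double bond.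

Each end of the chain meets one end of the double bond. The connection as drawn joins the acetyl-bearing C8 to the terminal C3, and the methylene C9 to the amide-bearing C4. Two ends meet two ends, so a ring closes. The product `CC(=O)[C@@H:8]1[CH2:3][C@@H:4](C(N)=O)[CH2:9][N:5]1C` is a pyrrolidine. Its ring runs C8, N5, C9, C4, C3 and back to C8: five atoms, four carbons and one nitrogen. C3 stands between C8 and C4, so the acetyl and carboxamide groups are attached to ring carbons with one methylene between them. N5 is now a neutral tertiary amine nitrogen with three carbon neighbours, and the formal charges of the ylide are absent from the product. C8 and C4 are stereocentres in the drawing. The transition state of this step has the exo shape. What remains is the height of the barrier on the way to it.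

No structure was relaxed in a solvent: each number there rests on single points at the gas-phase geometries and is set against the gas phase; energies are electronic, at B3LYP-D3(BJ)/def2-SVP, the barrier counted from the complex of the two partners; 0.5 kcal/mol or less counts as about the same. The calculation gives this step a barrier of 2.8 kcal/mol in the gas phase. The two partners of that complex are the ylide and the acrylamide drawn above. In acetonitrile the conductor-like model raises the barrier by 1.0 kcal/mol and SMD raises it by 0.8 kcal/mol. In the drawn product, C3 and C9 are the two ring methylene carbons. In toluene the conductor-like model raises the barrier by 0.5 kcal/mol and SMD raises it by 0.4 kcal/mol: both count as about the same as in the gas phase. In the conductor-like model the barrier comes out about the same in acetonitrile and in toluene: 0.5 kcal/mol apart. The acetyl group on C8 and the carboxamide group on C4 are carried through the step as drawn, with their carbonyl groups intact. By charge is meant the IAO charge. The labelled atoms are C3 and C4 of the acrylamide and C8, N5 and C9 of the ylide; at them C8-C3 and C9-C4 form and C3-C4 and C8-N5 drop to single bonds. The labelled atoms bear 0.11 e less charge, whatever its sign, at the transition state than at the reactant end of the path. In every 100 steps computed alike whose labelled atoms bear over 0.10 e less charge, signs aside, at the transition state, acetonitrile in the conductor-like model lowers the barrier in 31, raises it in 33 and leaves it about the same in 36: this step belongs to the 33 with the higher barrier; in SMD acetonitrile raises this step's barrier.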